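`C[C@@:2]12[N:4]=[N:8][C@@H:3](C(c3cccs3)=[CH:9]1)[N:5]=[N:6]2`

Groups at the reacting atoms first, as drawn: C2 carries a methyl group, C3 carries one hydrogen, and the carbon next to C3 carries a thiophene ring, attached through the ring carbon beside sulfur. Here is the step: `C[C@@:2]12[N:4]=[N:8][C@@H:3](C(c3cccs3)=[CH:9]1)[N:5]=[N:6]2>>C[c:2]1[n:4][n:8][cH:3]c(-c2cccs2)[cH:9]1.[N:5]#[N:6]`. As drawn, from left to right, this step is a retro-Diels-Alder loss of dinitrogen from the bicyclic adduct of an azine and an alkyne.

The reactant `C[C@:2]12[CH:9]=C(c3cccs3)[C@H:3]([N:8]=[N:4]1)[N:5]=[N:6]2` is a bicycle with C2 and C3 as its bridgeheads. Three bridges of two atoms each run between them. One is the N4-N8 double bond, with N4 on C2 and N8 on C3. One is the N5-N6 double bond, with N6 on C2 and N5 on C3. The third is a carbon-carbon double bond between C9, which bears a hydrogen and is bonded to C2, and the thiophene-bearing carbon on C3. On the product side stand two molecules. One is dinitrogen, `[N:5]#[N:6]`, made of N5 and N6. The other is `C[c:2]1[cH:9]c(-c2cccs2)[cH:3][n:8][n:4]1`, a pyridazine. It is a six-membered ring with two adjacent nitrogens, and it carries a methyl group and a thiophene ring. C2-N6 breaks and N5-C3 breaks. No new link between two atoms appears. The N5-N6 double bond rises to a triple bond. The pyridazine ring runs through C2, N4, N8, C3, the thiophene-bearing carbon and C9.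

The energies are electronic, in the gas phase; a reaction energy is the difference between the separate, relaxed molecules of the two sides; the geometries come from B3LYP-D3(BJ)/def2-SVP and stay the same at both levels. This step's reaction energy is -62.9 kcal/mol at M06-2X/def2-TZVP and -61.0 kcal/mol at ωB97M-V/def2-TZVP; that is a shift of +1.9 kcal/mol. In this class, with 54 steps counted, the shift has its median at +2.0 kcal/mol; +1.7 kcal/mol to +2.2 kcal/mol holds eight of ten; this step is among those counted and lies inside that span. For a further step in this class, add 2.0 kcal/mol to the value at M06-2X/def2-TZVP, and the result estimates that step's reaction energy at ωB97M-V/def2-TZVP, give or take 0.3 kcal/mol, as far as that span reaches from the median; the margin tells how well the one level can stand in for the other in this class, not how accurate either is. For this step the rule yields -62.9 kcal/mol plus 2.0 kcal/mol, that is -60.9 kcal/mol, against -61.0 kcal/mol at ωB97M-V/def2-TZVP, a gap of 0.1 kcal/mol, inside the margin; taken over unchanged, the value at M06-2X/def2-TZVP would lie 1.9 kcal/mol from the one at ωB97M-V/def2-TZVP.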